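Take a look at this ether, class: `CC(C)C[C@H:8]([O:7][CH:6]=[CH2:2])[CH:9]=[CH2:4]`. What sits on the reacting atoms? C8 carries the isobutyl group and is bonded to O7 and to C9. C9 is joined by a double bond to C4, a methylene end. On the other side of O7 stands C6, joined by a double bond to C2, another methylene end. You can trace a chain of six atoms, C2, C6, O7, C8, C9 and C4, and its two ends are C2 and C4.

What has to happen? Here is the reaction as drawn: `CC(C)C[C@H:8]([O:7][CH:6]=[CH2:2])[CH:9]=[CH2:4]>>CC(C)C/[CH:8]=[CH:9]\[CH2:4][CH2:2][CH:6]=[O:7]`. The new bond C2-C4 forms, and O7-C8 breaks. C6-O7 rises to a double bond, C2-C6 drops to a single bond, C8-C9 rises to a double bond, and C9-C4 drops to a single bond.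

Where, then, is the fork? The bonds are the same on every path, and in each one the reacting atoms form a ring of six atoms at the transition state. Each path goes by two names: the ring is a chair or a boat, and the new double bond is Z or E. The Z-alkene is `CC(C)C/[CH:8]=[CH:9]\[CH2:4][CH2:2][CH:6]=[O:7]`, and the E-alkene is `CC(C)C/[CH:8]=[CH:9]/[CH2:4][CH2:2][CH:6]=[O:7]`. You get four paths: the chair Z-alkene path, the chair E-alkene path, the boat E-alkene path and the boat Z-alkene path. The boat E-alkene path is drawn from `[CH2:2]=[CH:6][O:7][C@@H:8]([CH:9]=[CH2:4])CC(C)C`, with the opposite configuration at C8. That is just the mirror image of the ether drawn above, and either enantiomer can take any of these paths.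

What would you guess from the structures alone? The forecaster reasoned that the isobutyl group on C8 would control everything. A chair should let that group sit pseudoequatorial on the way to the E-alkene. A pseudoaxial group in a chair should lead to the Z-alkene, at a cost in energy. Both boats should lie above both chairs through eclipsing along the changing bonds and a flagpole contact between C6 and C9. Within the boats, the forecaster mistakenly thought that the E-alkene should need the group in the flagpole region (that alkene comes from a pseudoequatorial group in a boat too), and so guessed that the Z-alkene boat should be the cheaper one. The forecaster expected that the barriers would rise from chair E-alkene through chair Z-alkene and boat Z-alkene to boat E-alkene.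

Energies are given in electronic energy at ωB97M-V/def2-TZVP//B3LYP-D3(BJ)/def2-SVP in the gas phase, unless something else is named, and a barrier is counted from the reactant at its lowest located minimum. On the order of the four barriers, the blind forecast that the barriers would rise in the order the chair E-alkene path, the chair Z-alkene path, the boat Z-alkene path and the boat E-alkene path does not hold: in rising order of the barrier in electronic energy above the reactant at its lowest located minimum at ωB97M-V/def2-TZVP//B3LYP-D3(BJ)/def2-SVP in the gas phase: the chair E-alkene path, 31.6 kcal/mol; the chair Z-alkene path, 33.6 kcal/mol; the boat E-alkene path, 36.3 kcal/mol; the boat Z-alkene path, 37.7 kcal/mol.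

Take the two chairs next. The chair E-alkene path is favoured over the chair Z-alkene path, of the paths computed. For the same pair, the barrier in electronic energy above the reactant at its lowest located minimum at ωB97M-V/def2-TZVP//B3LYP-D3(BJ)/def2-SVP in the gas phase of the chair Z-alkene path lies 2.0 kcal/mol above that of the chair E-alkene path. Between the two E-alkene paths, the barrier in electronic energy above the reactant at its lowest located minimum at ωB97M-V/def2-TZVP//B3LYP-D3(BJ)/def2-SVP in the gas phase of the chair E-alkene path lies 4.7 kcal/mol below that of the boat E-alkene path. Across all four, the calculation shows a range of 6.1 kcal/mol between the lowest and the highest value of the barrier in electronic energy above the reactant at its lowest located minimum at ωB97M-V/def2-TZVP//B3LYP-D3(BJ)/def2-SVP in the gas phase in the series.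

What about the two sides of the reaction? In rising order of the reaction energy in electronic energy between the separate, relaxed molecules of the two sides at ωB97M-V/def2-TZVP//B3LYP-D3(BJ)/def2-SVP in the gas phase: the boat E-alkene path, -17.2 kcal/mol, and the chair E-alkene path, -17.2 kcal/mol, and the boat Z-alkene path, -16.4 kcal/mol, and the chair Z-alkene path, -16.4 kcal/mol, about the same.

What do the transition states look like? For the progress of each bond, bond orders are Wiberg bond orders in the IAO basis, at B3LYP-D3(BJ)/def2-SVP. The transition state is central in all four paths. Start with the new bond on the chairs: C2-C4 has covered 29% of the way to its product bond order at the transition state of the chair E-alkene path, and C2-C4 has covered 30% of the way to its product bond order at the transition state of the chair Z-alkene path. On the boats, C2-C4 has covered 27% of the way to its product bond order at the transition state of the boat E-alkene path, and C2-C4 has covered 28% of the way to its product bond order at the transition state of the boat Z-alkene path. Now the bond that breaks: in rising order of the share of its change in bond order that O7-C8 has made at the transition state: the chair E-alkene path, 55%, and the chair Z-alkene path, 55%, about the same; the boat E-alkene path, 61%, and the boat Z-alkene path, 61%, about the same. Compare the two bonds on the chairs: O7-C8 is further along than C2-C4 at the transition state of the chair E-alkene path, and O7-C8 is further along than C2-C4 at the transition state of the chair Z-alkene path. On the boats, O7-C8 is further along than C2-C4 at the transition state of the boat E-alkene path, and at the transition state of the boat Z-alkene path, O7-C8 is further along than C2-C4.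

How long are these bonds at the saddle point? In rising order of the length of C2-C4 at the transition state: the chair Z-alkene path, 2.39 Å, and the chair E-alkene path, 2.40 Å, about the same; the boat E-alkene path, 2.46 Å, and the boat Z-alkene path, 2.46 Å, about the same. And the carbon-oxygen bond? In rising order of the length of O7-C8 at the transition state: the chair E-alkene path, 1.94 Å, and the chair Z-alkene path, 1.95 Å, about the same; the boat Z-alkene path, 2.00 Å, and the boat E-alkene path, 2.01 Å, about the same.

Does the C2-C4 distance at the transition state go along with the barrier here? Among the four paths, in every pair that differs in both, the lower barrier in electronic energy above the reactant at its lowest located minimum at ωB97M-V/def2-TZVP//B3LYP-D3(BJ)/def2-SVP in the gas phase goes with the shorter C2-C4 distance at the transition state; in two further pairs the barrier differs though that distance does not. And does the O7-C8 distance at the transition state go along with the barrier? Among the four paths, in every pair that differs in both, the lower barrier in electronic energy above the reactant at its lowest located minimum at ωB97M-V/def2-TZVP//B3LYP-D3(BJ)/def2-SVP in the gas phase goes with the shorter O7-C8 distance at the transition state; in two further pairs the barrier differs though that distance does not.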